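Two structures and one arrow: `O=c1o[cH:4][cH:9][cH:2][c:3]1Cl.FC(F)[C:1]#[CH:6]>>O=C1O[C@H:4]2[CH:9]=[CH:2][C@:3]1(Cl)[C:1](C(F)F)=[CH:6]2`. The forecaster thought that the ring on the left would have to give up its delocalization. As drawn, from left to right, this step is a Diels-Alder reaction of a 2-pyrone with an alkyne. Partner A is `O=c1o[cH:4][cH:9][cH:2][c:3]1Cl`, which bears C2, C3, C4 and C9, and partner B is `[CH:6]#[C:1]C(F)F`, which bears C1 and C6.

I read the drawing before anything else. Four carbons of the ring run in a row: C4, C9, C2, C3. Two bonds form, C3-C1 and C4-C6. C2-C9 rises to a double bond. C3-C2 and C9-C4 drop to single bonds. C1-C6 goes from triple to double in the drawing. I commit to that skeleton and turn to the ends of the new bonds.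

C3 bears the chlorine and sits next to the carbonyl carbon. C1 bears the difluoromethyl group. The forecaster reasoned that C3 would become a quaternary center. It reasoned that bonding between two substituted atoms should lag. C4 sits next to the ring oxygen. C6 is the unsubstituted end of the triple bond. The forecaster mistakenly reasoned that the oxygen would donate into C4 and make it the nucleophilic end, when in fact that donation makes the far end of the diene, C3, the nucleophilic one. It reasoned that C6 would be the electrophilic end of a triple bond polarized by the fluorinated group. The forecaster concluded that C4-C6 would be the shorter bond at the transition state and that C3-C1 would be the longer one.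

Now the climb. The forecaster judged that both partners would be electron-poor and that neither polarity match would be strong. It reasoned that partner A would pay for its lost delocalization. It reasoned that this cost would sit in the barrier above the weakly bound complex. The forecaster concluded that the transition state would be central, with the bonds midway and the delocalization partly gone.

I go to the optimised saddle point and take the new bonds one at a time. The structure has C3-C1 at 2.41 Å at the transition state. The forecast of 2.38 Å for C3-C1 was 0.03 Å too short, which counts as a hit. For the other new bond it has C4-C6 at 2.08 Å. The forecast of 2.15 Å for C4-C6 was 0.07 Å too long, which counts as a hit. For scale I go to the other end of the path, where the calculation has C3-C1 at 1.53 Å at the product end of the path and C4-C6 at 1.52 Å.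

I fix my yardstick for bonding now: by bond order is meant the Wiberg bond order in the IAO basis, by charge the IAO charge, at B3LYP-D3(BJ)/def2-SVP. At the saddle point I read a bond order of 0.25 for C3-C1 at the transition state and a bond order of 0.40 for C4-C6. The ring bonds stand at a bond order of 1.46 for C2-C9, a bond order of 1.39 for C3-C2 and a bond order of 1.34 for C9-C4. The old triple bond stands at a bond order of 2.44 for C1-C6. C3-C1 has made 26% of its change in bond order. C4-C6 has made 41% of its change in bond order. On average the two forming bonds stand at 33% of their change in bond order. That brings me to the look of the transition state. The blind forecast that the transition state would be central does not hold: this is an early transition state.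

Now the energies, and I settle the convention: unless something else is named, an energy here is a free energy (low modes after Grimme, 1 atm) at ωB97M-V/def2-TZVP on geometries from B3LYP-D3(BJ)/def2-SVP in the gas phase, and a barrier is counted from the complex of the two partners. I look across the two molecules at their frontier orbitals. The gap from the HOMO of partner A to the LUMO of partner B at B3LYP-D3(BJ)/def2-SVP, 6.6 eV, is larger than the gap from the HOMO of partner B to the LUMO of partner A at B3LYP-D3(BJ)/def2-SVP, 6.3 eV. The path runs in one stage. From one end to the other the calculation gives a reaction energy of -30.5 kcal/mol in free energy (low modes after Grimme, 1 atm) between the minima at the two ends of the path at ωB97M-V/def2-TZVP//B3LYP-D3(BJ)/def2-SVP in the gas phase. Last comes the climb itself. On the geometries optimised at B3LYP-D3(BJ)/def2-SVP, the saddle point's and those of the minima on both sides, the barrier in free energy (low modes after Grimme, 1 atm) above the complex of the two partners in the gas phase comes to 25.6 kcal/mol at B3LYP-D3(BJ)/def2-SVP, 28.5 kcal/mol at B3LYP/6-31G(d), 24.9 kcal/mol at B3LYP-D3(BJ)/6-31G(d), 27.1 kcal/mol at M06-2X/6-311+G(d,p) and 28.3 kcal/mol at ωB97M-V/def2-TZVP. The blind forecast of 29.0 kcal/mol for the barrier in free energy (low modes after Grimme, 1 atm) above the complex of the two partners at ωB97M-V/def2-TZVP//B3LYP-D3(BJ)/def2-SVP in the gas phase was 0.7 kcal/mol too high, which counts as a hit.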